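How high is the barrier for this step: `CN(C)C(=O)[C:4]1=[C:8](Cl)[C@@H:1]2CC[C@H:9]1[C:7]2=[O:3]>>CN(C)C(=O)[C:4]1=[CH:9]CC[CH:1]=[C:8]1Cl.[C-:7]#[O+:3]`?

Begin with the groups around the reacting atoms. C4 carries the dimethylamide group, C8 carries the chlorine, and a double bond joins C4 to C8. Next to C8 stands C1, and next to C4 stands C9; each of these two carbons has one hydrogen and serves as a bridgehead. Two further bridges link C1 with C9: an unlabelled pair of methylene groups, and the single carbon C7. That carbon is a ketone carbon, double-bonded to O3, and its only other neighbours are C1 and C9.

Now count the rings. C1, C8, C4, C9 and the two methylene carbons make a six-membered ring, and C7 spans it from C1 to C9. Look across the arrow next. The right side shows C7 and O3 as free carbon monoxide, beside a six-membered ring with two double bonds, with the chlorine still on C8 and the dimethylamide group still on C4.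

The changes can be read straight off the drawings. C1-C7 breaks and C9-C7 breaks, so C7 is gone from the ring. C1-C8 rises to a double bond, and C4-C9 rises to a double bond. C8-C4 drops to a single bond, and it now links the two new double bonds. C7-O3 rises to a triple bond. All of this happens in one step, through one saddle point between two minima, and the height of that saddle point is your question.

Each number in a solvent rests on single points at the gas-phase geometries, in electronic energy at B3LYP-D3(BJ)/def2-SVP, and is set against the gas phase; the barrier is counted from the minimum at the reactant end of the path; up to 0.5 kcal/mol counts as about the same. The calculation finds a barrier of 32.9 kcal/mol in the gas phase for the loss of carbon monoxide. With the conductor-like model, acetonitrile raises the barrier by 1.6 kcal/mol; toluene raises it by 0.9 kcal/mol. With SMD, acetonitrile raises the barrier by 2.8 kcal/mol; toluene raises it by 2.0 kcal/mol. Between the conductor-like model and SMD the barrier differs most for acetonitrile: by 1.2 kcal/mol, SMD's being the higher. C7 is the atom that both breaking bonds share. Charges are IAO charges. The labelled atoms are the bridgehead carbons C1 and C9, the ring carbons C4 and C8, the ketone carbon C7 and its oxygen O3; at them C1-C7 and C9-C7 break, C1-C8 and C4-C9 rise to double bonds, C7-O3 rises to a triple bond, and C8-C4 drops to a single bond. Signs aside, the labelled atoms bear 0.42 e less charge at the transition state than at the reactant end of the path. In every 100 steps computed alike whose labelled atoms bear over 0.10 e less charge, signs aside, at the transition state, acetonitrile in the conductor-like model lowers the barrier in 31, raises it in 34 and leaves it about the same in 35: this step belongs to the 34 with the higher barrier; in SMD acetonitrile raises this step's barrier.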